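`C1CC([C@@H:1]([F:5])[CH2:7][SiH3:4])C1`

Which of the bonds Si4-F5, Si4-C7 and C1-F5 has to be made, and which have to be broken? You can read that off the reaction as drawn: `C1CC([C@@H:1]([F:5])[CH2:7][SiH3:4])C1>>[F:5][SiH3:4].C1CC([CH:1]=[CH2:7])C1`. As drawn, from left to right, this step is a four-centre beta-elimination of a 2-substituted ethylsilane.

What do you see on the left? One molecule with a two-carbon chain: C1 carries F5, one hydrogen and a cyclobutyl group, and C7 is a methylene carbon bonded to Si4, the silicon of a silyl group with three hydrogens. And on the right? Two molecules: fluorosilane, and vinylcyclobutane, in which C1 and C7 make up the vinyl group. Which bond is new? Si4-F5 forms, as F5 passes from C1 to Si4. Which are gone? C1-F5 breaks and Si4-C7 breaks. C7-C1 rises to a double bond. C1 is a drawn stereocentre on the left, and that stereocentre is gone on the right.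

One set of geometries, optimised at B3LYP-D3(BJ)/def2-SVP, serves both levels; each reaction energy is taken between the separate, relaxed molecules of the two sides; the comparison is of electronic energies in the gas phase. This step's reaction energy is -12.7 kcal/mol at M06-2X/def2-TZVP and -11.0 kcal/mol at ωB97M-V/def2-TZVP; that is a shift of +1.7 kcal/mol. Within the class, over 158 counted steps, the shift has its median at +1.1 kcal/mol; +0.2 kcal/mol to +2.1 kcal/mol holds eight of ten; this step, one of those counted, lies inside that span. Given a further step of the class, its reaction energy at M06-2X/def2-TZVP plus 1.1 kcal/mol stands for the one at ωB97M-V/def2-TZVP, give or take 1.0 kcal/mol (how far the span above reaches from its median); that margin is on the change of level alone. Applied to this step, the rule turns -12.7 kcal/mol into -11.6 kcal/mol (plus 1.1 kcal/mol); the value computed at ωB97M-V/def2-TZVP is -11.0 kcal/mol; the difference, 0.6 kcal/mol, is inside the margin.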